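`CC(C)/[CH:9]=[S+:7]/[O-:1].C/[CH:6]=[CH:4]\C(F)(F)F>>CC(C)[C@@H:9]1[S:7][O:1][C@@H:6](C)[C@H:4]1C(F)(F)F`

`CC(C)/[CH:9]=[S+:7]/[O-:1].C/[CH:6]=[CH:4]\c1ccoc1>>CC(C)[C@@H:9]1[S:7][O:1][C@@H:6](C)[C@H:4]1c1ccoc1`

Read from left to right, both reactions drawn here are of one class: each is a 1,3-dipolar cycloaddition of a sulfine (a thiocarbonyl oxide) to an alkene.

In both the trifluoromethyl member and the 3-furyl member the dipole is the same sulfine: an isopropyl group sits on C9, C9 is double-bonded to S7, which carries a formal positive charge, and S7 is bonded to O1, which carries a formal negative charge. The alkene in both has a methyl group on C6, and its double bond runs from C6 to C4. Two bonds form: C9-C4 joins the carbon of the sulfine to one alkene carbon, and O1-C6 joins the sulfine oxygen to the other. No bond breaks as drawn. C9-S7 drops to a single bond, and C4-C6 drops to a single bond. The one group that differs stands directly on C4, an atom that gains a bond. The trifluoromethyl member carries there a carbon with three fluorine atoms; the 3-furyl member carries a furan ring, attached through a ring carbon that has no bond to the ring oxygen. Each product is a neutral ring of five atoms, in the order C9, S7, O1, C6, C4, with stereocentres drawn at C9, C6 and C4. The isopropyl group stays on C9, the methyl group on C6 and the varied group on C4.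

A barrier means, for both members, the height above the separated molecules; which barrier is the lower is said only for gaps over 1.0 kcal/mol; the numbers compared are barriers at B3LYP-D3(BJ)/def2-SVP in the gas phase; one set of geometries, from B3LYP-D3(BJ)/def2-SVP, serves both kinds of energy, and the harmonic frequencies come from there too; 298.15 K and 1 atm, ideal gas, are the conditions of the free energies; from two separated molecules a barrier in free energy also counts the free motion that is lost when the two move as one at the saddle point, which the electronic energy leaves out.

The trifluoromethyl member's barrier stands at 4.8 kcal/mol and the 3-furyl member's at 7.2 kcal/mol in electronic energy; between the two lies a gap of 2.4 kcal/mol, the trifluoromethyl member being the lower.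

In free energy the barrier is 20.2 kcal/mol for the trifluoromethyl member and 22.6 kcal/mol for the 3-furyl member: the trifluoromethyl member has the lower barrier, by 2.4 kcal/mol.

From electronic energy to free energy the trifluoromethyl member's barrier moves by +15.4 kcal/mol and the 3-furyl member's by +15.4 kcal/mol: taken as the 3-furyl member's barrier less the trifluoromethyl member's, the gap is +2.4 kcal/mol before the change and after, the same to the tenth.

Taking the counted pairs of the class together, 436 pairs of 356 reactions, barriers move by 14.8 kcal/mol in the median, gaps by 0.4 kcal/mol, each taken without its sign; in eight of ten pairs the gap moves by 0.8 kcal/mol at most; where the gap is called in electronic energy, in 297 pairs, the order holds in free energy in 245, turns in none and is too close to call in 52; this pair is among those counted.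

When a further pair of the class is taken up, the gap in electronic energy stands for the gap in free energy, give or take 0.8 kcal/mol in eight cases of ten; the barriers themselves move at least twice as far: 14.8 kcal/mol in the median against 0.4 kcal/mol; the 0.8 kcal/mol comes from the spread of the gaps' moves and says nothing of the error of the harmonic treatment.

For this pair the gap's move is 0.0 kcal/mol: within the 0.8 kcal/mol that covers eight cases of ten; the order of the two holds, with the trifluoromethyl member the lower in electronic energy as in free energy.

How often such an estimate holds was counted on some computed cases of the class; for further cases it may hold less often.

A basis as small as def2-SVP describes oxidised sulfur poorly. B3LYP-D3(BJ)/def2-SVP puts the electronic barriers too low: on the same geometries ωB97M-V/def2-TZVP gives 17.4 kcal/mol for the trifluoromethyl member and 18.4 kcal/mol for the 3-furyl member. By those values the two barriers are too close to rank. In free energy, by the same corrections as above, they become 32.8 kcal/mol for the trifluoromethyl member and 33.8 kcal/mol for the 3-furyl member, so there the two barriers are too close to rank.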